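Read from the drawn structures, the reactant `N=[C:8]=[C:6](N)[NH:9][CH3:2]` has a central carbon, C6, that carries an amino group, the nitrogen N9 and a cumulated double bond to C8. C8 is in turn doubly bonded to a terminal imine nitrogen. N9 bears one hydrogen and the methyl carbon C2, and H2 is one of the hydrogens on C2. In the product `[H]/N=[CH:8]/[C:6](N)=[NH+:9]\[CH2-:2]` that hydrogen sits on C8. The bond C2-H2 breaks and the bond C8-H2 forms. As drawn, C2 is left as a methylene end with a formal negative charge and N9 takes a formal positive charge. The bond C6-C8 drops to a single bond in the drawing, and the bond C6-N9 rises to a double bond. The whole step is `N=[C:8]=[C:6](N)[NH:9][CH3:2]>>[H]/N=[CH:8]/[C:6](N)=[NH+:9]\[CH2-:2]`.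

At the saddle point the reacting atoms C2, N9, C6, C8 and H2 form a ring of five atoms. The saddle point and the minima on both sides of it were optimised at B3LYP-D3(BJ)/def2-SVP; the other two levels enter as single points on those geometries.

Two questions are open for this one case. How high is the barrier for moving H2 across, and what does each of the three levels make of it? What does each level give for the reaction energy?

A convention is needed before any energy is quoted: the level is B3LYP-D3(BJ)/def2-SVP in the gas phase and the energies are given in electronic energy, unless something else is named; a barrier is counted from the minimum at the reactant end of the path.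

For the barrier, the calculation gives the following: on the geometries optimised at B3LYP-D3(BJ)/def2-SVP, the saddle point's and those of the minima on both sides, the barrier in electronic energy above the minimum at the reactant end of the path in the gas phase comes to 35.7 kcal/mol at M06-2X/def2-TZVP, 34.4 kcal/mol at ωB97M-V/def2-TZVP and 28.8 kcal/mol at B3LYP-D3(BJ)/def2-SVP.

The reaction energies form a separate set. At the geometry's own level the calculation gives a reaction energy of 3.0 kcal/mol in electronic energy between the minima at the two ends of the path at B3LYP-D3(BJ)/def2-SVP in the gas phase. The first single-point level yields a reaction energy of 8.6 kcal/mol in electronic energy between the minima at the two ends of the path at M06-2X/def2-TZVP//B3LYP-D3(BJ)/def2-SVP in the gas phase. The second yields a reaction energy of 10.1 kcal/mol in electronic energy between the minima at the two ends of the path at ωB97M-V/def2-TZVP//B3LYP-D3(BJ)/def2-SVP in the gas phase.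

There remain the shifts of the barrier against the geometry's own level, taken in the same sequence of functionals. According to the calculation, going from B3LYP-D3(BJ)/def2-SVP to M06-2X/def2-TZVP//B3LYP-D3(BJ)/def2-SVP, in electronic energy in the gas phase, raises the barrier, counted from the minimum at the reactant end of the path, by 6.8 kcal/mol. For the other functional, going from B3LYP-D3(BJ)/def2-SVP to ωB97M-V/def2-TZVP//B3LYP-D3(BJ)/def2-SVP, in electronic energy in the gas phase, raises the barrier, counted from the minimum at the reactant end of the path, by 5.6 kcal/mol.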